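`C[c:7]1[n:3][cH:5][n:1](C)[c:4]1O`

What does it take to make C7-C5 and break N1-C5 in `C[c:7]1[n:3][cH:5][n:1](C)[c:4]1O>>C[C:7]1(/[C:4](O)=[N:1]/C)[N:3]=[CH:5]1`, and what barrier does this step carry? The step makes one bond, C7-C5, breaks one, N1-C5, and changes the order of four further bonds. The steps of its class are taken from two public data sets and computed anew: those in which the same pattern of bonds between the same elements forms, breaks and changes in order.

The reactant is a single neutral molecule, an imidazole whose five ring atoms run C7, N3, C5, N1, C4 and close back on C7. Beyond the ring, C7 bears a methyl group, C4 a hydroxy group and N1 a second methyl group, while C5 bears one hydrogen and N3 bears no substituent. C7 and C5 are the two ring neighbours of N3, and N1 is the ring neighbour of C5 and C4. No second molecule enters and nothing leaves: the product is an isomer of the reactant, and every hydrogen stays on its atom. The new bond C7-C5 joins the two ring neighbours of N3. N1-C5 breaks, and the five-membered ring is lost. C4-C7 drops to a single bond, and C7-N3 drops to a single bond. N1-C4 rises to a double bond, and C5-N3 rises to a double bond. What is new in the product is a three-membered azirine ring of C7, N3 and C5. C7 is now a ring carbon bearing the methyl group and C4; C5 still bears its hydrogen; and C4, outside the ring, bears the hydroxy group and the double bond to N1, which keeps its methyl group.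

Electronic energies in the gas phase, barriers from the minimum at the reactant end of the path; both levels on geometries from B3LYP-D3(BJ)/def2-SVP. From B3LYP/def2-SVP to B3LYP-D3(BJ)/def2-SVP this step's barrier goes from 99.5 kcal/mol to 99.8 kcal/mol: by +0.3 kcal/mol. Its class, 52 steps computed alike, has a median of +0.2 kcal/mol for that change, with eight of ten from -0.2 kcal/mol to +0.5 kcal/mol: this step lies inside that span. A small median move, +0.2 kcal/mol: what counts on a next step of this class computed alike is the allowance, 0.4 kcal/mol around the barrier at B3LYP/def2-SVP with the median added: it held in eight of ten or more of these steps. On this step itself 99.5 kcal/mol with the median added gives 99.7 kcal/mol, 0.1 kcal/mol from the 99.8 kcal/mol at B3LYP-D3(BJ)/def2-SVP: within that allowance; with nothing added the two barriers lie 0.3 kcal/mol apart; this step is one of the 52 steps counted.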